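Step notes, acyl ketene plus imine. Start with the groups, reading off `c1cncc([C:8]([CH:7]=[C:6]=[O:10])=[O:9])c1.CS(=O)(=O)/[N:5]=[CH:1]/C>>CS(=O)(=O)[N:5]1[C:6](=[O:10])[CH:7]=[C:8](c2cccnc2)[O:9][C@H:1]1C`. C8 carries the pyridyl group and the carbonyl oxygen O9. Next door, C7 bears one hydrogen and is double-bonded to C6, and C6 is double-bonded to O10, so C6 has two neighbours, C7 and O10. That chain of C8, C7 and C6 makes the left-hand reactant an acyl ketene, with O9 and O10 at its two ends. In the other reactant, C1 carries a methyl group and one hydrogen and is double-bonded to N5, and N5 carries the methanesulfonyl group, so this one is an imine with a sulfonyl group on nitrogen. The pyridyl group and the methanesulfonyl group stand outside the bonds that change; each comes through as drawn.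

Now the product side. Every atom of both reactants is still there, so this is an addition and nothing leaves. The drawn product holds a six-membered ring. Walking round it: N5, C6, C7, C8, O9, C1, back to N5. Two bonds form to close it, O9-C1 and C6-N5. C1 started with three neighbours and ends with four: O9, N5, the methyl group and its hydrogen, which makes it a stereocentre, drawn as one configuration. C6 ends with three neighbours, C7, O10 and N5, so it is now a ring carbonyl carbon. N5 ends with three as well: C1, C6 and the sulfur of the methanesulfonyl group. O9 has gone from carbonyl oxygen to ring oxygen between C8 and C1. C7 keeps its hydrogen, and C8 keeps the pyridyl group, now on a ring double bond to C7.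

Each number in a solvent rests on single points at the gas-phase geometries, in electronic energy at B3LYP-D3(BJ)/def2-SVP, and is set against the gas phase; the barrier is counted from the complex of the two partners; up to 0.5 kcal/mol counts as about the same. The calculation gives a barrier of 10.5 kcal/mol in the gas phase. For acetonitrile, the conductor-like model lowers the barrier by 0.8 kcal/mol; SMD lowers it by 1.6 kcal/mol. For toluene, the conductor-like model lowers the barrier by 0.4 kcal/mol; SMD lowers it by 1.3 kcal/mol: the first counts as about the same as in the gas phase. Between the two solvents in the conductor-like model the barrier differs by 0.4 kcal/mol, which counts as about the same.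

The charges are IAO charges. The labelled atoms are C1, N5, C6, C7, C8, O9 and O10 as drawn: at them O9-C1 and C6-N5 form, C8-C7 rises to a double bond, and O9-C8, C7-C6 and C1-N5 each drop to a single bond. The labelled atoms bear about as much charge, whatever its sign, at the transition state as at the reactant end of the path. Of every 100 steps computed alike whose labelled atoms bear about as much charge, signs aside, at the transition state, acetonitrile in the conductor-like model lowers the barrier in 46, leaves it about the same in 36 and raises it in 18: this step is one of the 46 with the lower barrier; in SMD acetonitrile lowers this step's barrier.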